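In `C[BH-:7](C)[N+:9](C)=[CH2:5]`, B7 carries two methyl groups and H7, its only hydrogen, and its neighbour N9 carries one methyl group and a double bond to the methylene carbon C5. The step as drawn is `C[BH-:7](C)[N+:9](C)=[CH2:5]>>C[B:7](C)[N:9](C)[CH3:5]`. As drawn, from left to right, this step is a hydride shift from boron to carbon in the Lewis adduct of a borane and an imine. The step starts from the Lewis adduct of the borane and the imine, and the B-N bond stays; the saddle point and the path are computed here for that adduct alone, in the gas phase. B7 is four-coordinate and bears the formal negative charge, and N9 bears the formal positive charge. B7 and C5 are both bonded to N9, which puts the atom that holds H7 and the atom that receives it on the same nitrogen. B7-H7 breaks, H7-C5 forms, and C5-N9 drops to a single bond. In the product `C[B:7](C)[N:9](C)[CH3:5]`, C5 is a methyl group on N9 beside the original one, and B7 is three-coordinate, with B7 and N9 formally neutral. Barriers from the reactant at its lowest located minimum, in electronic energy, in the gas phase, on geometries optimised at B3LYP-D3(BJ)/def2-SVP. This step's barrier is 28.3 kcal/mol at B3LYP-D3(BJ)/def2-SVP and 27.4 kcal/mol at ωB97M-V/def2-TZVP: it moves by -0.9 kcal/mol. The class's own record, 108 steps computed alike: a median move of -0.6 kcal/mol, eight of ten from -1.8 kcal/mol to +0.3 kcal/mol: this step lies inside that span. The allowance is larger than the size of the class's median move, -0.6 kcal/mol, and carries more weight; the ωB97M-V/def2-TZVP barrier of a next step computed alike is estimated from its B3LYP-D3(BJ)/def2-SVP barrier by adding the class's median, and 1.2 kcal/mol is the allowance: eight of ten or more of the steps counted came within the allowance. Before anything is added, this step's two barriers stand 0.9 kcal/mol apart; the sum with the median is 27.7 kcal/mol, 0.3 kcal/mol the distance left: within the allowance. This step is itself among the 108 steps counted.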